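Look at the groups on the reacting atoms, and keep this drawing in front of you: `COC(OC)[CH2:3][CH2:8][S@:4](C)=[O:6]>>COC(OC)[CH:3]=[CH2:8].C[S:4][OH:6]`. What does C3 carry? Two hydrogens, one of them named H3, and a carbon with two methoxy groups and one hydrogen of its own. That carbon is an acetal centre, and it stands next to the reacting atoms without being one of them. And C8? Two hydrogens, with C3 on one side and the sulfur S4 on the other. S4 carries a methyl group and the oxygen O6, and the drawing gives it a defined configuration. On the left you have one molecule, `COC([CH2:3][CH2:8][S@:4](C)=[O:6])OC`: a chain with the sulfoxide group at one end, the acetal carbon at the other, and C3 and C8 between them.

The step drawn here, read from left to right, is a sulfoxide syn elimination.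

Now walk through it, atom by atom. Where does H3 go? From C3 across to O6. H3-O6 is the new bond, and H3-C3 breaks. Which bond goes at sulfur? C8-S4 breaks, and the sulfur group leaves the carbon chain. What remains between C3 and C8? C3-C8 rises to a double bond, while S4-O6 drops to a single bond. Count them: one bond forms, two bonds break, and two bonds change their order. One molecule goes in and two come out, and you can read both off this list. On one side stands `[CH2:8]=[CH:3]C(OC)OC`, with C8 now a methylene end and C3 bearing one hydrogen and the acetal carbon. On the other stands `C[S:4][OH:6]`, where S4 keeps its methyl group and O6, and O6 now carries the former H3.

Which atoms take part in the change? H3, C3, C8, S4 and O6: five atoms. The methyl group on sulfur and the acetal carbon with its two methoxy groups stand beside them and keep all their bonds. What do you want from the path, then? How far the three forming and breaking bonds have come at the saddle point, on the way from the sulfoxide to the two products.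

A bond's progress is the share made of its change in Wiberg bond order from end to end of the path; the energies, electronic, in the gas phase, at B3LYP-D3(BJ)/def2-SVP, count from the minimum at the reactant end of the path. The barrier comes to 20.0 kcal/mol, the reaction energy to +2.9 kcal/mol. The saddle point in numbers: H3-O6 1.25 Å (bond order 0.44), H3-C3 1.36 Å (bond order 0.44) and C8-S4 2.39 Å (bond order 0.44). 50%: so far, on the mean, the three forming and breaking bonds have come at the saddle point; over 34 steps of the class, computed alike, the median is 50%, and the middle eight tenths run from 49% to 52%: this step lies at that median. Cut in two at their median reaction energy, +1.1 kcal/mol, these steps stand so: the half with the lower reaction energies has its saddle points at a median of 50%, the other half at 51%: within a point of each other: in this class the two halves do not part; this step is of the half with the higher reaction energies. Three classes computed alike, in the order of their median reaction energies, each with that median and with the median of how far the bonds have come at its saddle points: 133 steps of the kind a reduction of a carbonyl group by a borane (hydride from boron to carbon): -41.1 kcal/mol, 31%; 32 steps of the kind a Diels-Alder reaction of a 2-pyrone with an alkene: -13.6 kcal/mol, 40%; this step's own class, 34 steps: +1.1 kcal/mol, 50%. Eight of ten or more of the steps of this step's class keep within 2 points of its median; allow for as much on a next step of the class. A basis as small as def2-SVP describes oxidised sulfur poorly. On the same geometries the more reliable ωB97M-V/def2-TZVP gives this step a barrier of 31.6 kcal/mol and a reaction energy of +11.4 kcal/mol. At ωB97M-V/def2-TZVP the median reaction energy for this step's class would be about +10 kcal/mol in place of +1.1 kcal/mol. At ωB97M-V/def2-TZVP the median reaction energy for the Diels-Alder reaction of a 2-pyrone with an alkene would be about -21 kcal/mol in place of -13.6 kcal/mol.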